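`C/[N+:2]([CH2-:1])=[CH:4]/C#N.C/[CH:7]=[CH:3]/[N+](=O)[O-]>>C[N:2]1[CH2:1][C@H:3]([N+](=O)[O-])[C@@H:7](C)[C@H:4]1C#N`

`C/[N+:2]([CH2-:1])=[CH:4]/C#N.C/[CH:7]=[CH:3]/C=O>>C[N:2]1[CH2:1][C@@H:3](C=O)[C@H:7](C)[C@@H:4]1C#N`

The pair shown is made of two reactions of a single class: each time, from left to right as drawn, a 1,3-dipolar cycloaddition of an azomethine ylide to an alkene.

The nitro member and the formyl member have the same azomethine ylide on the left-hand side: a methylene end C1, then N2 with its methyl group, then C4 with the cyano group. Beside it stands an alkene with a methyl group on C7. The right-hand side of each reaction is one molecule, a five-membered ring holding one nitrogen. That molecule has two bonds that the left-hand side lacks: C4-C7 and C1-C3. C7-C3 drops to a single bond. The carbon-nitrogen double bond of the ylide is gone as well, with a single bond in its place, and so are the formal charges on C1 and N2. The one group that is changed stands on the alkene: a nitro group in the nitro member, a formyl group in the formyl member. On the left-hand side it sits on C3, an alkene carbon. On the right-hand side it sits on the same atom, now a ring carbon bonded to C1 and C7. That places the group directly on one end of the new bond C1-C3 and one atom away from C7, an end of the new bond C4-C7.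

Reactants and products keep the structures optimised at B3LYP-D3(BJ)/def2-SVP, at whichever level their energy is computed; for both members the reaction energy is taken between the separate, relaxed molecules of the two sides, right-hand side less left-hand side; lower means further towards the negative; at 1.0 kcal/mol or less apart, two reaction energies are too close to call; what is compared throughout is the electronic reaction energy in the gas phase. At M06-2X/def2-TZVP the reaction energy of the nitro member is -59.7 kcal/mol and that of the formyl member -55.6 kcal/mol; the difference comes to 4.1 kcal/mol, and the lower value belongs to the nitro member. The nitro member's reaction energy at ωB97M-V/def2-TZVP amounts to -64.2 kcal/mol, the formyl member's to -60.0 kcal/mol; the two differ by 4.2 kcal/mol, with the nitro member the lower. Run the formyl member's reaction forwards and the nitro member's backwards, on paper: the energy of that exchange is the formyl member's reaction energy less the nitro member's. As the level changes, the nitro member's reaction energy shifts by -4.5 kcal/mol, the formyl member's by -4.4 kcal/mol; that takes the difference from +4.1 kcal/mol to +4.2 kcal/mol: a change of 0.1 kcal/mol. For this class the count runs over 603 pairs, which draw on 487 reactions: by size, reaction energies shift by 4.4 kcal/mol in the median and differences change by 0.3 kcal/mol; eight in ten differences change by no more than 0.7 kcal/mol; a lower member can be named at M06-2X/def2-TZVP in 473 pairs: at ωB97M-V/def2-TZVP the same member is lower in 445, the other in none, and the call is too close in 28; this pair is one of the pairs counted for the class. For a pair of the class that was not counted, the difference at M06-2X/def2-TZVP is kept as the estimate at ωB97M-V/def2-TZVP, with 0.7 kcal/mol either way covering eight cases out of ten; the lower member stays the lower in 445 of 473 pairs that can be ranked; a difference changes by 0.3 kcal/mol in the median, a reaction energy on its own shifts by 4.4 kcal/mol: at least twice as much; whether either level is right in itself, these counts do not say. Held against that rule, this pair's difference changes by 0.1 kcal/mol, within the rule's 0.7 kcal/mol; at M06-2X/def2-TZVP as at ωB97M-V/def2-TZVP, the lower reaction energy belongs to the nitro member.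

How often such an estimate holds was counted on some computed cases of the class; for further cases it may hold less often.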